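Question: in the step `CCC[C:6](/[CH:2]=[N:7]/C)=[C:3](C)[CH3:1]>>CCC/[C:6](=[CH:2]/[NH:7]C)[C:3](C)=[CH2:1]`, which bonds change between which atoms, and what barrier does the calculation give for it?

C3 carries two methyl groups, and the carbon of one of them is C1, which holds H1 and two further hydrogens. C3 is doubly bonded to C6, and C6 bears a propyl chain and the imine carbon C2. C2 carries one hydrogen and is doubly bonded to N7, and N7 bears a methyl group. The reacting atoms C1, C3, C6, C2 and N7 lie in one chain of five atoms, with C1 at one end and N7 at the other.

As drawn, from left to right, this step is a [1,5] sigmatropic shift of hydrogen from a methyl group, cis to the imine carbon and facing the lone pair of nitrogen, to the nitrogen of a 1-azadiene, giving a dienamine.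

The bond H1-C1 breaks and the bond H1-N7 forms. C1-C3 rises to a double bond, and C3-C6 drops to a single bond. C6-C2 rises to a double bond, and C2-N7 drops to a single bond. In the product, C1 is a methylene end with two hydrogens, and N7 bears the former H1, its methyl group and C2.

The class here is one where one molecule passes through the saddle point; the barriers stand above the reactant at its lowest located minimum, and B3LYP-D3(BJ)/def2-SVP supplied energies, geometries and harmonic frequencies, for an ideal gas at 298.15 K and 1 atm.

To the electronic barrier are added the changes in zero-point energy and thermal enthalpy and the entropy term, which is minus the temperature times the change in entropy.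

The correction of -2.2 kcal/mol carries this step's electronic barrier, 28.1 kcal/mol, to the barrier in free energy, 25.9 kcal/mol.

-1.8 kcal/mol is the median correction over 193 of the class's steps, and -2.2 kcal/mol to -1.2 kcal/mol holds four in five of them; the step told here lies at the lower end of that range.

A margin of 0.6 kcal/mol around the electronic barrier less 1.8 kcal/mol took in at least four in five of these steps: keep it for a further step.

For this step the median correction gives 26.3 kcal/mol, the computed barrier 25.9 kcal/mol: a gap of 0.4 kcal/mol, inside the margin.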